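When `C[C:7]#[N+:8][S-:3]` adds across the double bond of `COC[CH:9]=[C:5](C)C`, what barrier does each of the two possible orientations have, and how do the two transition states differ?

Start with the drawn structures. C7 carries a methyl group and a triple bond to N8, and N8 carries S3. N8 bears the formal positive charge and S3 the formal negative one. In the alkene, C5 carries two methyl groups, while C9 carries one hydrogen and the methoxymethyl arm.

C7 and S3 are the two ends that must bond to the alkene carbons, and there are two ways of pairing them. On the methyl-bearing carbon at sulfur path, `C[C:7]#[N+:8][S-:3].COC[CH:9]=[C:5](C)C>>COC[C@@H:9]1[C:7](C)=[N:8][S:3][C:5]1(C)C`, C7-C9 and S3-C5 form. On the methyl-bearing carbon at carbon path, `C[C:7]#[N+:8][S-:3].COC[CH:9]=[C:5](C)C>>COC[C@@H:9]1[S:3][N:8]=[C:7](C)[C:5]1(C)C`, C7-C5 and S3-C9 form. Each name refers to C5, the carbon with the two methyl groups. Two bonds form on each path, and on either path the alkene bond C5-C9 drops to a single bond and the triple bond C7-N8 drops to a double bond. Each product holds a five-membered ring.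

The forecaster reasoned that the alkyl groups would make the alkene electron-rich and that its filled orbital would meet the empty orbital of the other molecule. It reasoned that the two methyl groups on C5 would push density toward C9. The forecaster argued that electronic matching would therefore pair C7 with C9 and leave S3 to bond to C5. The forecaster thought that a new C7-C5 bond would be unfavourable with methyl groups on both of its ends. Sulfur, with its long bond, should accept the doubly methylated carbon far more readily. The forecaster expected that the methyl-bearing carbon at sulfur path would have the lower barrier and it guessed a figure for the gap.

Now the energies: the level is ωB97M-V/def2-TZVP//B3LYP-D3(BJ)/def2-SVP in the gas phase and the energies are given in electronic energy, unless something else is named; a barrier is counted from the separated molecules. The blind forecast that the methyl-bearing carbon at sulfur path would have the lower barrier holds: the barrier in electronic energy above the separated molecules at ωB97M-V/def2-TZVP//B3LYP-D3(BJ)/def2-SVP in the gas phase on the methyl-bearing carbon at sulfur path, 10.5 kcal/mol, is lower than that on the methyl-bearing carbon at carbon path, 12.6 kcal/mol. As for the size of the difference, the blind forecast of 3.0 kcal/mol for the gap by which the methyl-bearing carbon at sulfur path would lie below the other, both barriers taken in electronic energy above the separated molecules at ωB97M-V/def2-TZVP//B3LYP-D3(BJ)/def2-SVP in the gas phase, came out 0.9 kcal/mol too large, which counts as a hit.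

The methyl-bearing carbon at sulfur path is favoured over the methyl-bearing carbon at carbon path, of the paths computed. In the calculation, the barrier in electronic energy above the separated molecules at ωB97M-V/def2-TZVP//B3LYP-D3(BJ)/def2-SVP in the gas phase of the methyl-bearing carbon at sulfur path lies 2.1 kcal/mol below that of the methyl-bearing carbon at carbon path. For comparison, the barrier in electronic energy above the separated molecules at B3LYP-D3(BJ)/def2-SVP in the gas phase on the methyl-bearing carbon at sulfur path, 4.7 kcal/mol, is lower than that on the methyl-bearing carbon at carbon path, 7.3 kcal/mol. Turning to the products, the reaction energy in electronic energy between the separate, relaxed molecules of the two sides at ωB97M-V/def2-TZVP//B3LYP-D3(BJ)/def2-SVP in the gas phase on the methyl-bearing carbon at carbon path, -50.5 kcal/mol, and that on the methyl-bearing carbon at sulfur path, -50.5 kcal/mol, are about the same.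

Next come the saddle points themselves. Charges are IAO charges and bond orders are Wiberg bond orders in the IAO basis, at B3LYP-D3(BJ)/def2-SVP. The transition state is early in both paths. In each structure one contact joins C7 to an alkene carbon, and the other joins S3 to the remaining alkene carbon. The optimised geometries have 2.22 Å for C7-C9 and 2.78 Å for S3-C5 at the transition state of the methyl-bearing carbon at sulfur path, against 2.26 Å for C7-C5 and 2.70 Å for S3-C9 at the transition state of the methyl-bearing carbon at carbon path.

The charges can be read in the same way, beginning with the three carbons that take part in the new bonds. The calculation places C7 with a charge of 0.13 e at the transition state of the methyl-bearing carbon at sulfur path, C9 with a charge of -0.18 e and C5 with a charge of 0.05 e. In the other pairing the same three atoms appear as C7 with a charge of 0.11 e at the transition state of the methyl-bearing carbon at carbon path, C5 with a charge of 0.00 e and C9 with a charge of -0.16 e. At the sulfur end, the charge on S3 at the transition state of the methyl-bearing carbon at sulfur path, -0.05 e, is more negative than that at the transition state of the methyl-bearing carbon at carbon path, 0.01 e.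

Does the charge on S3 at the transition state go along with the barrier here?

In this pair the lower barrier in electronic energy above the separated molecules at ωB97M-V/def2-TZVP//B3LYP-D3(BJ)/def2-SVP in the gas phase goes with the more negative charge on S3 at the transition state.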